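In `CCC[C:6](CCC)=[C:1]=O.[CH:7]#[CH:9]>>CCC[C:6]1(CCC)[C:1](=O)[CH:7]=[CH:9]1`, what has to happen to C6-C9, C1-C7, C6-C1 and C7-C9, and how high is the barrier of the step? The step drawn here, read from left to right, is a [2+2] cycloaddition of a ketene with an alkyne to a cyclobutenone.

C6-C9 and C1-C7 are the two bonds to be made, and each joins a carbon of the ketene to a carbon of the alkyne. C6-C1 and C7-C9 are the two bonds that lose order, and neither of them breaks. The ketene is `CCC[C:6](CCC)=[C:1]=O`. C1 is double-bonded to the oxygen on one side and to C6 on the other, and it carries no hydrogen and no carbon group of its own. C6 carries two propyl groups and no hydrogen. Both propyl chains are unbranched, and neither takes part in any bond change. The alkyne is `[CH:7]#[CH:9]`: C7 and C9 are joined by a triple bond, and each carries one hydrogen and nothing else. Both molecules are neutral, and no formal charge appears in any drawn structure.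

C6, the carbon with the two propyl groups, bonds to C9, so C6-C9 forms. C1, the carbon with the oxygen, bonds to C7, so C1-C7 forms. C6-C1 drops to a single bond, and C7-C9 drops from a triple to a double bond. The carbon-oxygen double bond stands in the ketene and in the product alike. The product is `CCC[C:6]1(CCC)[C:1](=O)[CH:7]=[CH:9]1`: C6, C1, C7 and C9 now make up a four-membered ring of carbon atoms, with the oxygen on C1, the two propyl groups on C6, and one hydrogen each on C7 and C9. Every atom of the two reactants stands in this one product, and nothing is lost.

Counted from the separated molecules; in this class two molecules meet at the saddle point; all at B3LYP-D3(BJ)/def2-SVP, geometries and harmonic frequencies too, as ideal gases at 298.15 K and 1 atm each. The Gibbs free energy of activation is the electronic barrier plus the changes in zero-point energy and thermal enthalpy, plus the entropy term, which is minus the temperature times the change in entropy. In electronic energy 25.9 kcal/mol, in free energy 36.1 kcal/mol: this reaction's correction comes to +10.2 kcal/mol. The entropy term alone comes to +10.8 kcal/mol: at the saddle point two molecules move as one unit, and free motion has turned into vibration. In the 70 reactions counted for this class the median correction is +11.9 kcal/mol, four in five from +10.2 kcal/mol to +13.6 kcal/mol; here it lies at the lower end of that range. Adding 11.9 kcal/mol to the electronic barrier of each of these reactions gave the one in free energy to within 1.7 kcal/mol in at least four cases in five: the margin to keep. Here: 25.9 kcal/mol plus 11.9 kcal/mol makes 37.8 kcal/mol, against 36.1 kcal/mol computed: 1.7 kcal/mol apart, inside the margin.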